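Student: How close can somebody come to this transition state who has only the drawn structures to go by?

The forecaster could see the reaction `N/[CH:6]=[CH:5]\[CH:4](N)[NH2:8]>>N[CH:6]1[CH:5]([NH2:8])[CH:4]1N`, the list of bonds that change, and the level and medium that were asked about. It could see no energy, no length and no bond order. What the drawing tells anyone is this. The chain runs from C6 through C5 to C4, and C4 carries two amino groups, one of them N8. In the product the three carbons make a three-membered ring and each of them carries one amino group. C4-C6 forms, N8-C5 forms, C4-N8 breaks, and C5-C6 drops to a single bond.

From there the forecaster reasoned toward a costly step. It argued that C4-N8 is a strong single bond that would have to stretch a good deal before N8 could take hold of C5. It reasoned that the link between the amino group on C6 and the double bond would be given up as C6 changes its shape. It thought that closing a small ring would cost energy, and that the step should run uphill. The remaining amino groups and the lone pair on N8 were thought to ease the cost, though the forecaster expected them only to soften it. Because the step was expected to be uphill, the forecaster concluded that the saddle point should look like the product. It pictured C4-N8 stretched beyond a normal single bond, and it expected C4-C6 to be already on its way to closing, so that the transition state would be late.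

Now to the geometry that the optimisation delivers. The reacting atoms form a ring of four atoms at the saddle point. Take the breaking bond, which starts from C4-N8 measuring 1.48 Å at the reactant end of the path. The optimised saddle point shows C4-N8 measuring 2.10 Å at the transition state, and the forecast of 2.00 Å for C4-N8 came out 0.10 Å too short, which counts as a hit. The ring-closing contact comes next, and here the structure has C4-C6 measuring 2.50 Å. The forecast of 2.05 Å for C4-C6 came out 0.45 Å too short. For the scale of that distance, the finished ring has C4-C6 measuring 1.52 Å at the product end of the path. The migrating nitrogen is found with N8-C5 measuring 1.67 Å at the transition state.

You may ask how far each bond has come. A word on definitions: the charges are IAO charges and the bond orders are of Wiberg's kind, in the IAO basis, at B3LYP-D3(BJ)/def2-SVP. By that count C4-N8 has made 75% of its change in bond order at the transition state, and N8-C5 has made 61% of its change in bond order. For the ring closure, C4-C6 has made 4% of its change in bond order. Over all of them, the three forming and breaking bonds have made 47% of their change in bond order on average. On where the saddle point lies, the blind forecast that the transition state would be late does not hold: the saddle point is central.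

The motion across the saddle point has a single imaginary frequency of 383i cm-1. Within that mode N8-C5 makes up 67% of the stretching of the three forming and breaking bonds in the imaginary mode, and C4-N8 makes up 32% of the stretching of the three forming and breaking bonds in the imaginary mode.

That leaves the height of the climb. The convention is quickly told: what follows is electronic energy at ωB97M-V/def2-TZVP on geometries from B3LYP-D3(BJ)/def2-SVP in the gas phase wherever nothing else is named, with each barrier counted from the minimum at the reactant end of the path. The two ends of the path are separated by a reaction energy in electronic energy between the minima at the two ends of the path at ωB97M-V/def2-TZVP//B3LYP-D3(BJ)/def2-SVP in the gas phase that comes to 9.4 kcal/mol. For the climb itself the calculation arrives at a barrier in electronic energy above the minimum at the reactant end of the path at ωB97M-V/def2-TZVP//B3LYP-D3(BJ)/def2-SVP in the gas phase that comes to 70.9 kcal/mol. The blind forecast of 52.0 kcal/mol for the barrier in electronic energy above the minimum at the reactant end of the path at ωB97M-V/def2-TZVP//B3LYP-D3(BJ)/def2-SVP in the gas phase came out 18.9 kcal/mol too low.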